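Which bonds have to be made and which broken in this reaction: `CC(C)(C)[N:7]=[N+:2]=[N-:6].C[C:1]1=[CH:5]C1>>CC(C)(C)[N:7]1[N:2]=[N:6][C@:1]2(C)C[C@H:5]12`?

As drawn, from left to right, this step is a 1,3-dipolar cycloaddition of an azide to an alkene.

Take the bonds by their labels. Two bonds have to be made: N7-C5 and N6-C1. Nothing on the left has to be broken outright: each other change among the old bonds is a change of order. N7-N2 drops to a single bond, and C5-C1 drops to a single bond. N2-N6 is drawn as a double bond on both sides of the arrow.

Now look at the two molecules. The one on the left is tert-butyl azide, a chain of three nitrogens. N7 is one end of that chain and carries the tert-butyl group, a carbon with three methyl groups on it. N2 is the middle nitrogen, drawn with a formal plus charge. N6 is the other end, drawn with a formal minus charge, and it bears nothing else.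

The second molecule is a methylcyclopropene, a three-membered ring of C1, C5 and one methylene carbon, with C5-C1 as its double bond. C1 carries a methyl group and C5 carries one hydrogen. No bond to the methylene carbon changes, and none inside the tert-butyl group changes.

So the two ends of the nitrogen chain pair with the two ends of the double bond: N7 bonds to C5, the carbon with the hydrogen, and N6 bonds to C1, the carbon with the methyl group.

The product is one molecule with a new ring of five atoms, N7, N2, N6, C1 and C5, which shares C5-C1 with the three-membered ring. It is drawn with no formal charges. N7 now bears the tert-butyl group, N2 and C5, and C1 and C5 are both drawn as stereocentres.

In this class two molecules meet at the saddle point; level, geometries and harmonic frequencies: B3LYP-D3(BJ)/def2-SVP; ideal gases, 298.15 K, 1 atm each; barriers count from the separated molecules.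

From electronic to Gibbs free energy a barrier adds three changes: zero-point energy, thermal enthalpy, and entropy times minus the temperature.

10.0 kcal/mol in electronic energy, 23.5 kcal/mol in free energy: a correction of +13.5 kcal/mol.

The entropy term alone comes to +13.1 kcal/mol: at the saddle point two molecules move as one unit, and free motion has turned into vibration.

470 reactions of the class are counted: their median correction is +13.9 kcal/mol, and four of five run from +12.9 kcal/mol to +15.1 kcal/mol; here it lies inside that range.

For a further reaction of the class: its electronic barrier plus 13.9 kcal/mol, margin 1.2 kcal/mol: enough in at least four of five counted reactions.

Here: 23.9 kcal/mol by the sum, 23.5 kcal/mol by the calculation: 0.4 kcal/mol apart, inside the margin.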